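In `CC(C)[C:1]1=[C:8](C)[CH2:2][O:5][C:4](=O)[CH2:6]1` an isopropyl group sits on C1 and a methyl group on C8, and these two carbons share the ring double bond. C2 is a methylene group between C8 and the ring oxygen O5. C6 is a methylene group between C1 and the carbonyl carbon C4. C4 also carries O5, and the two belong to the ester group of the ring. Each ring methylene thus stands next to a substituted alkene carbon and carries one bond to the ester group.

What does the step do to these bonds? The reaction as drawn is `CC(C)[C:1]1=[C:8](C)[CH2:2][O:5][C:4](=O)[CH2:6]1>>CC(C)[C:1]([C:8](C)=[CH2:2])=[CH2:6].O=[C:4]=[O:5]`. As drawn, from left to right, this step is a retro-hetero-Diels-Alder loss of carbon dioxide from a 3,6-dihydro-2-pyranone to a diene. C6-C4 breaks and C2-O5 breaks. C6-C1, C8-C2 and O5-C4 each rise to a double bond, and C1-C8 drops to a single bond. C4 leaves with both its oxygens as carbon dioxide, and C1, C8, C2 and C6 remain as the diene, still with the isopropyl group on C1 and the methyl group on C8.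

Where do the structures come from? The saddle point and the minima on both sides were optimised at B3LYP-D3(BJ)/def2-SVP, and every other level here is a single point on those structures. What does each other level do to the barrier, how high is the barrier at each, and what is the reaction energy? Barriers are counted from the reactant at its lowest located minimum; unless something else is named they are given in electronic energy, in the gas phase, at B3LYP-D3(BJ)/def2-SVP.

The shifts come first. The opening case leaves out the dispersion term and changes the basis set. In electronic energy in the gas phase, the change from B3LYP-D3(BJ)/def2-SVP to B3LYP/6-31G(d)//B3LYP-D3(BJ)/def2-SVP moves the barrier, counted from the reactant at its lowest located minimum, by 0.4 kcal/mol, which counts as about the same. The next case leaves out the dispersion term and keeps the basis set. In electronic energy in the gas phase, the change from B3LYP-D3(BJ)/def2-SVP to B3LYP/def2-SVP//B3LYP-D3(BJ)/def2-SVP raises the barrier, counted from the reactant at its lowest located minimum, by 1.7 kcal/mol. Then comes a case that keeps the dispersion term and changes the basis set. In electronic energy in the gas phase, the change from B3LYP-D3(BJ)/def2-SVP to B3LYP-D3(BJ)/6-31G(d)//B3LYP-D3(BJ)/def2-SVP lowers the barrier, counted from the reactant at its lowest located minimum, by 1.3 kcal/mol. Another case comes next. In electronic energy in the gas phase, the change from B3LYP-D3(BJ)/def2-SVP to M06-2X/6-31G(d)//B3LYP-D3(BJ)/def2-SVP raises the barrier, counted from the reactant at its lowest located minimum, by 8.5 kcal/mol. One case remains. In electronic energy in the gas phase, the change from B3LYP-D3(BJ)/def2-SVP to PBE0-D3(BJ)/def2-TZVP//B3LYP-D3(BJ)/def2-SVP raises the barrier, counted from the reactant at its lowest located minimum, by 3.1 kcal/mol.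

How high is the barrier at each level? In the calculation, keeping the structures of the saddle point and of the minima on both sides as B3LYP-D3(BJ)/def2-SVP gave them, the barrier in electronic energy above the reactant at its lowest located minimum in the gas phase is 38.6 kcal/mol at B3LYP-D3(BJ)/def2-SVP, 39.0 kcal/mol at B3LYP/6-31G(d), 40.3 kcal/mol at B3LYP/def2-SVP, 37.3 kcal/mol at B3LYP-D3(BJ)/6-31G(d), 47.1 kcal/mol at M06-2X/6-31G(d) and 41.7 kcal/mol at PBE0-D3(BJ)/def2-TZVP.

What does the reaction energy come to? The step as drawn comes with a 6.0 kcal/mol reaction energy in electronic energy between the separate, relaxed molecules of the two sides at B3LYP-D3(BJ)/def2-SVP in the gas phase. The calculation also gives a 2.9 kcal/mol reaction energy in electronic energy between the separate, relaxed molecules of the two sides at B3LYP/6-31G(d)//B3LYP-D3(BJ)/def2-SVP in the gas phase and a 2.0 kcal/mol reaction energy in electronic energy between the separate, relaxed molecules of the two sides at B3LYP/def2-SVP//B3LYP-D3(BJ)/def2-SVP in the gas phase. Next stand a 6.8 kcal/mol reaction energy in electronic energy between the separate, relaxed molecules of the two sides at B3LYP-D3(BJ)/6-31G(d)//B3LYP-D3(BJ)/def2-SVP in the gas phase and a 10.1 kcal/mol reaction energy in electronic energy between the separate, relaxed molecules of the two sides at M06-2X/6-31G(d)//B3LYP-D3(BJ)/def2-SVP in the gas phase. The remaining value is an 8.1 kcal/mol reaction energy in electronic energy between the separate, relaxed molecules of the two sides at PBE0-D3(BJ)/def2-TZVP//B3LYP-D3(BJ)/def2-SVP in the gas phase.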